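Start with what hangs on the reacting atoms in `CC(=O)[C:4]#[N+:9][O-:6].COC(=O)[CH:3]=[CH2:2]>>COC(=O)[C@H:3]1[C:4](C(C)=O)=[N:9][O:6][CH2:2]1`: an acetyl group on C4, a methyl ester group on C3, and two hydrogens on C2.

The step drawn here, read from left to right, is a 1,3-dipolar cycloaddition of a nitrile oxide to an alkene.

The nitrile oxide `CC(=O)[C:4]#[N+:9][O-:6]` has a chain of three atoms at its working end: C4 is joined by a triple bond to N9, and N9 by a single bond to O6. N9 carries the formal plus charge and O6 the formal minus charge. The one other neighbour of C4 is the ketone carbon of the acetyl group, and neither that carbon's methyl group nor its carbonyl oxygen takes part in the bond changes. The alkene `[CH2:2]=[CH:3]C(=O)OC` is methyl acrylate, with C3 and C2 as the two carbons of its double bond. C3 carries one hydrogen and the ester carbon, and C2 is the methylene end.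

Two bonds form, and they join the ends of the two molecules in one particular way. C4-C3 forms, so the carbon of the nitrile oxide ties to the alkene carbon that bears the ester group. O6-C2 forms, so the oxygen ties to the methylene end. C4-N9 drops to a double bond, and C3-C2 drops to a single bond. N9-O6 is drawn as a single bond on both sides of the arrow. No group leaves.

What is new in `COC(=O)[C@@H:3]1[CH2:2][O:6][N:9]=[C:4]1C(C)=O` is a ring of five atoms with no formal charges. C4 now carries the acetyl group and a double bond to N9, C3 is a stereocentre drawn with one configuration, and C2 is a ring methylene bound to O6.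

Both barriers are electronic energies in the gas phase, counted from the separated molecules, on geometries from B3LYP-D3(BJ)/def2-SVP. This step's barrier is 5.5 kcal/mol at B3LYP-D3(BJ)/def2-SVP and 8.4 kcal/mol at B3LYP-D3(BJ)/def2-TZVP: it moves by +2.9 kcal/mol. That move has a median of +2.9 kcal/mol in its class (1,455 steps computed alike) and runs from +2.1 kcal/mol to +4.0 kcal/mol in eight of ten: this step lies inside that span. In eight of ten or more of these steps the class's median, added to the barrier at B3LYP-D3(BJ)/def2-SVP, gave the barrier at B3LYP-D3(BJ)/def2-TZVP to within 1.1 kcal/mol: on a next step of the class computed alike allow for that much. On this step itself 5.5 kcal/mol with the median added gives 8.4 kcal/mol, 0.0 kcal/mol from the 8.4 kcal/mol at B3LYP-D3(BJ)/def2-TZVP: within that allowance; taken as it is, the barrier at B3LYP-D3(BJ)/def2-SVP misses that at B3LYP-D3(BJ)/def2-TZVP by 2.9 kcal/mol; this step is itself among the 1,455 steps counted.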